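The pentafluoroethyl member: `FC(F)(F)C(F)(F)[C:5]1=[CH:9][CH2:4][CH2:2]1>>FC(F)(F)C(F)(F)[C:5]([CH:9]=[CH2:4])=[CH2:2]`

The 3-cyanophenyl member: `N#Cc1cccc([C:5]2=[CH:9][CH2:4][CH2:2]2)c1>>N#Cc1cccc([C:5]([CH:9]=[CH2:4])=[CH2:2])c1`

Taken from left to right as drawn, each of the two reactions is an electrocyclic ring opening of a cyclobutene.

What stays the same in both reactions: a cyclobutene with one substituent on the left-hand side, an open-chain diene with that substituent on the right-hand side. The left-hand ring has four members, all carbon. The labelled atoms run round it as C5, C9, C4, C2, with the double bond between C5 and C9 and methylene groups at C4 and C2.

On the right-hand side, C4-C2 is gone, and the ring with it. C4-C9 rises to a double bond, C5-C2 rises to a double bond, and C9-C5 drops to a single bond. The chain now reads C2, C5, C9, C4, with C2 and C4 as its two methylene ends.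

The one group that changes is the substituent on C5, an atom whose bonds change, and it stands there on both sides. In the pentafluoroethyl member, the atom bonded to C5 is the carbon with two fluorines, and the carbon with three fluorines stands one bond beyond it. In the 3-cyanophenyl member, the atom bonded to C5 is a phenyl ring carbon, and the cyano group stands meta to that attachment.

Neither the level nor the medium changes: each number is a reaction energy at B3LYP-D3(BJ)/def2-SVP in the gas phase; for both members the reaction energy is taken between the reactant and the product, each at its lowest located minimum, right-hand side less left-hand side; which member has the lower, that is the more negative, reaction energy is said only for differences above 1.0 kcal/mol; the same structures, optimised at B3LYP-D3(BJ)/def2-SVP, are used for both kinds of energy, and the harmonic frequencies come from that level; in the free energies the temperature is 298.15 K and each molecule is an ideal gas at 1 atm.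

The pentafluoroethyl member has a reaction energy of -8.2 kcal/mol in electronic energy, the 3-cyanophenyl member one of -5.9 kcal/mol: the pentafluoroethyl member is lower in reaction energy by 2.3 kcal/mol.

The pentafluoroethyl member's reaction energy in free energy amounts to -8.5 kcal/mol, the 3-cyanophenyl member's to -6.9 kcal/mol; the difference comes to 1.6 kcal/mol, and the lower value belongs to the pentafluoroethyl member.

Subtracting the pentafluoroethyl member's reaction energy from the 3-cyanophenyl member's gives the energy of a formal exchange: the 3-cyanophenyl member's reaction forwards, the pentafluoroethyl member's backwards.

The pentafluoroethyl member's reaction energy shifts by -0.3 kcal/mol between electronic energy and free energy; the 3-cyanophenyl member's shifts by -1.0 kcal/mol: the difference goes from +2.3 kcal/mol to +1.6 kcal/mol, a change of 0.7 kcal/mol.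

For this class the count runs over 177 pairs, which draw on 120 reactions: signs aside, the median is 1.2 kcal/mol for a reaction energy's shift and 0.4 kcal/mol for a difference's change, and 0.7 kcal/mol bounds the change in eight pairs out of ten; ranking is possible in electronic energy for 114 pairs: in free energy the ranking comes out the same in 108, opposite in none, too close to call in 6; the pairs counted for the class include this pair.

For a pair of the class that was not counted, the difference in electronic energy is kept as the estimate in free energy, with 0.7 kcal/mol either way covering eight cases out of ten; the lower member stays the lower in 108 of 114 pairs that can be ranked; one reaction energy alone shifts by 1.2 kcal/mol in the median, at least double the 0.4 kcal/mol of a difference; what is measured is the change of the kind of energy, not the error of the harmonic treatment.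

This pair's own difference changes by 0.7 kcal/mol between the two settings, within the rule's 0.7 kcal/mol; the ranking is the same both times: the pentafluoroethyl member lies lower in electronic energy and in free energy.

How often such an estimate holds was counted on some computed cases of the class; for further cases it may hold less often.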